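`CCC[C:4]1=[CH:7][C@@H:3](C)[S:9](=O)(=O)[CH2:5]1>>CCC[C:4](/[CH:7]=[CH:3]/C)=[CH2:5].O=[S:9]=O`

`C[Si](C)(C)O[C:4]1=[CH:7][C@@H:3](C)[S:9](=O)(=O)[CH2:5]1>>C[Si](C)(C)O[C:4](/[CH:7]=[CH:3]/C)=[CH2:5].O=[S:9]=O`

The pair shown is made of two reactions of a single class: each time, from left to right as drawn, a cheletropic loss of sulfur dioxide from a 3-sulfolene to a diene.

Both reactions share one skeleton: each left-hand side is a single molecule, a five-membered ring with one sulfur atom that carries two oxygen atoms. Around that ring, S9 is bonded to C3 and to C5, C3 to C7, C7 to C4 by a double bond, and C4 to C5; C3 bears a methyl group. Each right-hand side is two separate molecules, an open-chain diene and sulfur dioxide, which takes S9 with its two oxygen atoms. In both reactions the bonds C3-S9 and C5-S9 are gone on the right. C3-C7 rises to a double bond, C4-C5 rises to a double bond, and C7-C4 drops to a single bond. The diene chain thus runs C5, C4, C7, C3. The one group that is changed stands on C4: the propyl member has a propyl group there, joined through carbon, and the trimethylsiloxy member has a trimethylsiloxy group, joined through oxygen. On both sides of each reaction the group sits directly on C4, itself an atom whose bonds change; on the left-hand side C5 stands between C4 and S9.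

For both members the reaction energy is taken between the separate, relaxed molecules of the two sides, right-hand side less left-hand side; the same structures, those optimised at B3LYP-D3(BJ)/def2-SVP, are used at both levels; lower means more negative or less positive, and a lower member is named only where the two differ by more than 1.0 kcal/mol; what is compared throughout is the electronic reaction energy in the gas phase.

Taken at B3LYP-D3(BJ)/def2-SVP, the reaction energy is 11.3 kcal/mol in the propyl member's case and 8.6 kcal/mol in the trimethylsiloxy member's, so that the trimethylsiloxy member lies 2.7 kcal/mol lower.

At ωB97M-V/def2-TZVP the propyl member shows a reaction energy of 19.2 kcal/mol, the trimethylsiloxy member one of 16.6 kcal/mol; the trimethylsiloxy member's reaction energy is the lower of the two, by 2.6 kcal/mol.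

The difference, the trimethylsiloxy member's reaction energy less the propyl member's, is itself a reaction energy: that of a formal exchange, the trimethylsiloxy member's reaction run forwards and the propyl member's run backwards.

The propyl member's reaction energy shifts by +7.9 kcal/mol between B3LYP-D3(BJ)/def2-SVP and ωB97M-V/def2-TZVP; the trimethylsiloxy member's shifts by +8.0 kcal/mol; the difference between the two changes by 0.1 kcal/mol, from -2.7 kcal/mol to -2.6 kcal/mol.

In this class, where 438 pairs of 294 reactions are counted, signs aside, the median is 9.0 kcal/mol for a reaction energy's shift and 0.7 kcal/mol for a difference's change, and 1.4 kcal/mol bounds the change in eight pairs out of ten; for the 330 pairs that can be ranked at B3LYP-D3(BJ)/def2-SVP, the ranking at ωB97M-V/def2-TZVP is the same in 295, reversed in none and too close to call in 35; this pair was itself counted for the class.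

Given a further pair from this class, no correction is applied: the difference at B3LYP-D3(BJ)/def2-SVP is taken over at ωB97M-V/def2-TZVP, and eight times out of ten that misses by 1.4 kcal/mol or less; of the 330 ranked pairs the ranking survives in 295; single reaction energies are shifted at least twice as much, 9.0 kcal/mol against 0.7 kcal/mol in the median; whether either level is right in itself, these counts do not say.

The rule, applied to this pair, misses by 0.1 kcal/mol, within the 1.4 kcal/mol allowed; the trimethylsiloxy member stays the lower member, at B3LYP-D3(BJ)/def2-SVP and at ωB97M-V/def2-TZVP.

How often such an estimate holds was counted on some computed cases of the class; for further cases it may hold less often.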